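`C/[C:6](c1ccc(C#N)cc1)=[S+:1]\[O-:8].FC(F)(F)[C:5]#[CH:3]`

Five atoms make up the ring to watch: C6, S1, O8, C3 and C5. Two molecules supply them, three atoms from the sulfine and two from the alkyne. The step as drawn: `C/[C:6](c1ccc(C#N)cc1)=[S+:1]\[O-:8].FC(F)(F)[C:5]#[CH:3]>>C[C@:6]1(c2ccc(C#N)cc2)[S:1][O:8][CH:3]=[C:5]1C(F)(F)F`. As drawn, from left to right, this step is a 1,3-dipolar cycloaddition of a sulfine (a thiocarbonyl oxide) to an alkyne.

Reading the left side: C6 carries a methyl group and a benzene ring with a cyano group opposite the point of attachment, and C6 is doubly bonded to S1. S1 bears the formal positive charge and is bonded to O8, which bears the formal negative charge. C6 and O8 are the two ends of that chain. In the alkyne, C5 and C3 are joined by a triple bond; C5 carries the trifluoromethyl group and C3 carries a hydrogen.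

Now the right-hand structure of the drawing. C6-C5 is a new bond and O8-C3 is a new bond, and these close a five-membered ring of C6, S1, O8, C3 and C5. C6-S1 drops to a single bond. C5-C3 drops to a double bond. The formal charges are gone. The trifluoromethyl group stands on C5, the ring carbon bonded to C6, and the hydrogen stands on C3, the ring carbon bonded to O8. C6 now holds four different groups: methyl, the cyano-bearing ring, S1 and C5.

Two conventions for the numbers. Bond orders are Wiberg bond orders in the IAO basis and charges are IAO charges. What follows is electronic energy at B3LYP-D3(BJ)/def2-SVP in the gas phase wherever nothing else is named, with each barrier counted from the complex of the two partners.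

Where does the transition state lie? The transition state comes at 37% of the stretch of the path in which the bonds change. At that point the pairs to look at are C6 with C5 and O8 with C3: at 37% of the stretch of the path in which the bonds change the electronic energy at B3LYP-D3(BJ)/def2-SVP in the gas phase is 16.8 kcal/mol above the complex of the two partners, with C6-C5 at 2.39 Å (bond order 0.25), O8-C3 at 2.00 Å (0.37).

How high is the barrier for this step? The calculation finds a barrier in electronic energy above the complex of the two partners at B3LYP-D3(BJ)/def2-SVP in the gas phase that comes to 16.8 kcal/mol. Right beside it goes a barrier in electronic energy above the complex of the two partners at ωB97M-V/def2-TZVP//B3LYP-D3(BJ)/def2-SVP in the gas phase that comes to 24.1 kcal/mol.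

How far have the two forming bonds come at the transition state? The two forming bonds have made 29% of their change in bond order at the transition state, on average: by that measure (under 40% early, over 60% late) it is early; where it lies on the way, in per cent of the stretch, is another measure. Along the path the bonds change in one stage.

Back to the same atoms, C6 with C5 and O8 with C3, and on along the path: at 96% of the stretch of the path in which the bonds change the electronic energy at B3LYP-D3(BJ)/def2-SVP in the gas phase is 36.6 kcal/mol below the complex of the two partners, with C6-C5 at 1.69 Å (bond order 0.90), O8-C3 at 1.37 Å (1.08).

At 96% of that stretch the path is not yet at its end: the energy there lies 18.8 kcal/mol above the minimum at the product end of the path. The calculation gives a reaction energy of -55.4 kcal/mol in electronic energy between the minima at the two ends of the path at B3LYP-D3(BJ)/def2-SVP in the gas phase. The def2-SVP basis is too small for the bonds of oxidised sulfur. This step's reaction energy is better taken from ωB97M-V/def2-TZVP, which on the same geometries gives -48.3 kcal/mol.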